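In `C[C:5]1=[C:7](c2ccc(F)cc2)[N:9](C)[C:4](=[O:6])[C:3]1=O>>C[C:5](/[C:7](c1ccc(F)cc1)=[N:9]/C)=[C:3]=O.[C-:4]#[O+:6]` the bonds that have to be broken are N9-C4 and C4-C3, and the other changes are changes of order between atoms already joined. The step drawn here, read from left to right, is a loss of carbon monoxide from a pyrrole-2,3-dione to an imidoylketene.

The reactant, `C[C:5]1=[C:7](c2ccc(F)cc2)[N:9](C)[C:4](=[O:6])[C:3]1=O`, is a five-membered ring of four carbon atoms and one nitrogen, running C3, C4, N9, C7, C5 and back to C3. C3 and C4 are neighbouring carbonyl carbons: C3 bears an oxygen outside the ring and stands between C4 and C5, while C4 bears O6 and stands between C3 and N9, so N9, C4 and O6 make up an amide unit. Beyond its two ring bonds, N9 carries a methyl group. The one carbon-carbon double bond of the ring is C5-C7: C5 carries a methyl group, and C7 carries a para-fluorophenyl group and is bonded to N9. None of the five ring atoms bears hydrogen.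

The two breaks take C4 and O6 out of the ring as a single unit, and the remaining atoms form the open chain of `C/[N:9]=[C:7](/[C:5](C)=[C:3]=O)c1ccc(F)cc1`. In that chain C3-C5 rises to a double bond, so C3, bonded to C5 and its oxygen alone, is the central carbon of a ketene. C5-C7 drops to a single bond. N9-C7 rises to a double bond, which makes an imine with its methyl group on N9 and its aryl group on C7. C4-O6, a double bond in the ring, is a triple bond in `[C-:4]#[O+:6]`, carbon monoxide, drawn with a formal negative charge on C4 and a formal positive charge on O6.

Gas phase, electronic energies, barriers from the reactant at its lowest located minimum; the geometries come from B3LYP-D3(BJ)/def2-SVP. -0.7 kcal/mol: by so much this step's barrier moves from B3LYP/def2-SVP, 51.3 kcal/mol, to B3LYP-D3(BJ)/def2-SVP, 50.6 kcal/mol. Among the 125 steps of its class computed alike the median move is -0.6 kcal/mol; between -1.1 kcal/mol and -0.2 kcal/mol lie eight of ten: this step lies inside that span. Add the class's median to a barrier at B3LYP/def2-SVP: in eight of ten or more of these steps the sum lay within 0.5 kcal/mol of the barrier at B3LYP-D3(BJ)/def2-SVP; on a next step of the class allow for as much. For this step too the sum came within the allowance: 50.7 kcal/mol, 0.1 kcal/mol from its barrier at B3LYP-D3(BJ)/def2-SVP; taken as it is, the barrier at B3LYP/def2-SVP misses that at B3LYP-D3(BJ)/def2-SVP by 0.7 kcal/mol; this step is itself among the 125 steps counted.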